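`O=[C:7]=[CH2:2].N#C[C:3]#[CH:8]`

Read as drawn, the groups stand as follows: the cyano group sits on C3 of the alkyne, directly on the reacting triple bond, and C8, the other alkyne carbon, bears one hydrogen; in the ketene, C2 is a methylene end with two hydrogens, and C7 bears the oxygen. The reaction is `O=[C:7]=[CH2:2].N#C[C:3]#[CH:8]>>N#C[C:3]1=[CH:8][CH2:2][C:7]1=O`. The step drawn here, read from left to right, is a [2+2] cycloaddition of a ketene with an alkyne to a cyclobutenone.

One molecule, `[CH2:2]=[C:7]=O`, is the ketene: C2, C7 and the oxygen form a chain joined by two double bonds, with C7 at its centre. The other, `[CH:8]#[C:3]C#N`, is the alkyne: C3 and C8 are joined by a triple bond, and the carbon of the cyano group is attached to C3. This molecule therefore holds two triple bonds, and one of them takes part in the step. The triple bond of the cyano group stands unchanged on both sides of the arrow, as does the carbon-oxygen double bond at C7.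

Two new carbon-carbon bonds are needed. C2-C8 forms, joining the methylene end to the alkyne carbon that bears the hydrogen. C7-C3 forms, joining the central carbon of the ketene to the alkyne carbon that bears the cyano group. Within the ketene, C2-C7 drops to a single bond; within the alkyne, C3-C8 drops to a double bond. What is new in the product, `N#CC1=CCC1=O`, is a four-membered carbon ring: its double bond carries the cyano group at one end and the hydrogen at the other, and its ketone carbon is bonded to the carbon bearing the cyano group.

Geometries from B3LYP-D3(BJ)/def2-SVP; on them electronic energies in the gas phase, barriers from the separated molecules. At B3LYP-D3(BJ)/def2-SVP this step's barrier is 30.6 kcal/mol, at ωB97M-V/def2-TZVP 34.8 kcal/mol: a move by +4.2 kcal/mol. The 51 steps of its class computed alike show +6.7 kcal/mol in the median for that change, eight of ten between +5.7 kcal/mol and +7.8 kcal/mol: this step lies under the lower end of that span. Add the class's median to a barrier at B3LYP-D3(BJ)/def2-SVP: in eight of ten or more of these steps the sum lay within 1.1 kcal/mol of the barrier at ωB97M-V/def2-TZVP; on a next step of the class allow for as much. For this step the sum did not come within the allowance: 37.3 kcal/mol, 2.5 kcal/mol from its barrier at ωB97M-V/def2-TZVP; without the median added the miss is 4.2 kcal/mol; this step is one of the 51 steps counted.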